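`COC(=O)[CH2:6][CH2:8][S@:7](C)=[O:2]`

Let me list the bonds. H6-O2 forms. H6-C6 breaks. C8-S7 breaks. C6-C8 rises to a double bond. S7-O2 drops to a single bond. That is the whole step.

Now the structure, `COC(=O)[CH2:6][CH2:8][S@:7](C)=[O:2]`. C6 sits next to the ester group and carries H6. C8 links C6 to S7. S7 carries a methyl group and O2. I count the atoms that take part: O2, S7, C8, C6, H6. At the saddle point these reacting atoms form a ring of five. O2 takes H6 from C6, S7 lets go of C8, and two molecules come out: `C=CC(=O)OC` and `CSO`.

I write the reaction down once, with labels: `COC(=O)[CH2:6][CH2:8][S@:7](C)=[O:2]>>COC(=O)[CH:6]=[CH2:8].C[S:7][OH:2]`.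

What is open? How high is the barrier of this step? How much does that number move when the level changes? And what does the reaction energy do from level to level?

I fix the convention before any energy: what follows is electronic energy at B3LYP-D3(BJ)/def2-SVP in the gas phase wherever nothing else is named, with each barrier counted from the reactant at its lowest located minimum. The saddle point and the minima on both sides were optimised there, and every other level is a single point on those geometries.

I start at the geometry's own level. The calculation gives a 16.1 kcal/mol barrier in electronic energy above the reactant at its lowest located minimum at B3LYP-D3(BJ)/def2-SVP in the gas phase. For the two sides it gives a reaction energy of 12.7 kcal/mol in electronic energy between the separate, relaxed molecules of the two sides at B3LYP-D3(BJ)/def2-SVP in the gas phase.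

Next I take away the correction term in the name. The calculation gives a 16.3 kcal/mol barrier in electronic energy above the reactant at its lowest located minimum at B3LYP/def2-SVP//B3LYP-D3(BJ)/def2-SVP in the gas phase. As for the shift, going from B3LYP-D3(BJ)/def2-SVP to B3LYP/def2-SVP//B3LYP-D3(BJ)/def2-SVP, in electronic energy in the gas phase, moves the barrier, counted from the reactant at its lowest located minimum, by 0.1 kcal/mol, which counts as about the same. The two sides now stand apart by a reaction energy of 6.4 kcal/mol in electronic energy between the separate, relaxed molecules of the two sides at B3LYP/def2-SVP//B3LYP-D3(BJ)/def2-SVP in the gas phase.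

On to the next name. The calculation gives a 16.8 kcal/mol barrier in electronic energy above the reactant at its lowest located minimum at M06-2X/def2-SVP//B3LYP-D3(BJ)/def2-SVP in the gas phase. As for the shift, going from B3LYP-D3(BJ)/def2-SVP to M06-2X/def2-SVP//B3LYP-D3(BJ)/def2-SVP, in electronic energy in the gas phase, moves the barrier, counted from the reactant at its lowest located minimum, by 0.7 kcal/mol, which counts as about the same. Beside it stands a reaction energy of 10.1 kcal/mol in electronic energy between the separate, relaxed molecules of the two sides at M06-2X/def2-SVP//B3LYP-D3(BJ)/def2-SVP in the gas phase.

Then the fourth. The calculation gives a 16.6 kcal/mol barrier in electronic energy above the reactant at its lowest located minimum at PBE0-D3(BJ)/def2-SVP//B3LYP-D3(BJ)/def2-SVP in the gas phase. As for the shift, going from B3LYP-D3(BJ)/def2-SVP to PBE0-D3(BJ)/def2-SVP//B3LYP-D3(BJ)/def2-SVP, in electronic energy in the gas phase, moves the barrier, counted from the reactant at its lowest located minimum, by 0.4 kcal/mol, which counts as about the same. Beside it stands a reaction energy of 17.5 kcal/mol in electronic energy between the separate, relaxed molecules of the two sides at PBE0-D3(BJ)/def2-SVP//B3LYP-D3(BJ)/def2-SVP in the gas phase.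

One level is left. The calculation gives a 19.3 kcal/mol barrier in electronic energy above the reactant at its lowest located minimum at ωB97X-D/def2-SVP//B3LYP-D3(BJ)/def2-SVP in the gas phase. For the two sides it gives a reaction energy of 12.9 kcal/mol in electronic energy between the separate, relaxed molecules of the two sides at ωB97X-D/def2-SVP//B3LYP-D3(BJ)/def2-SVP in the gas phase. As for the shift, going from B3LYP-D3(BJ)/def2-SVP to ωB97X-D/def2-SVP//B3LYP-D3(BJ)/def2-SVP, in electronic energy in the gas phase, raises the barrier, counted from the reactant at its lowest located minimum, by 3.2 kcal/mol.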